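Question: which bonds change in the step `CC(C)(C1CCC1)[CH:3]=[O+:9][BH3-:7]>>CC(C)(C1CCC1)[CH2:3][O:9][BH2:7]`, and what barrier does the calculation give for it?

The bond H7-C3 forms and the bond B7-H7 breaks. The step drawn here, read from left to right, is a hydride shift from boron to carbon in the Lewis adduct of a borane and a carbonyl compound. The reactant is drawn with a double bond between C3 and O9 and a single bond between O9 and B7. O9 carries a formal positive charge and B7 a formal negative charge. Besides H7 and O9, B7 bears two further hydrogens. C3 bears one hydrogen of its own and one carbon substituent. That neighbouring carbon holds two methyl groups and a cyclobutyl ring, and it has no hydrogen. In the product, H7 has passed from B7 to C3. C3-O9 drops to a single bond, and C3 now bears two hydrogens, the former H7 among them. O9 has two single bonds and no formal charge. B7 also has no formal charge, and it has three neighbours: O9 and two hydrogens.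

A barrier is counted from the reactant at its lowest located minimum; the barriers told here are electronic energies, all at B3LYP-D3(BJ)/def2-SVP; every structure stays as optimised in the gas phase; a solvent model changes the energy alone. This step's barrier is 19.7 kcal/mol in a conductor-like polarizable continuum model of acetonitrile and 20.1 kcal/mol in the SMD (solvation model based on density) continuum model of acetonitrile, a shift of +0.4 kcal/mol with the change of model. In the class as counted, 257 steps, the median of the shifts is +0.6 kcal/mol, and +0.3 kcal/mol to +0.8 kcal/mol is the span of eight in ten; this step belongs to those counted and lies within that span. If a further step of this class is in question, the estimate of the barrier in the SMD model of acetonitrile is the value in the conductor-like model of acetonitrile plus 0.6 kcal/mol; that estimate has a margin of 0.3 kcal/mol (so far does the span reach from its median); the margin is on the shift alone, not on how true either model is. With this step's own numbers the rule reads 19.7 kcal/mol plus 0.6 kcal/mol, or 20.3 kcal/mol; the barrier computed in the SMD model of acetonitrile is 20.1 kcal/mol; the two lie 0.2 kcal/mol apart, inside the margin; had nothing been added, 0.4 kcal/mol would lie between the two.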